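The question: which bonds change in `CC[N+:5](=[CH2:1])[O-:8].C[C:6]#[CH:9]>>CC[N:5]1[CH2:1][C:6](C)=[CH:9][O:8]1`, how far does its barrier move between two kinds of calculation, and what does that say for a next step of its class? The step drawn here, read from left to right, is a 1,3-dipolar cycloaddition of a nitrone to an alkyne.

Two bonds have to be made, C1-C6 and O8-C9, and no bond is drawn as broken outright: C1-N5 drops to a single bond and C6-C9 drops to a double bond. The nitrone `CC[N+:5](=[CH2:1])[O-:8]` supplies three of the reacting atoms as a chain, C1, N5 and O8. C1 is a methylene end, doubly bonded to N5 and bearing two hydrogens. N5 carries the ethyl group and a positive formal charge, and it is singly bonded to O8, which carries a negative formal charge and bears nothing else. The alkyne `C[C:6]#[CH:9]`, propyne, supplies the other two, C6 and C9, joined by a triple bond. C6 is the internal carbon and bears the methyl group; C9 is the terminal carbon and bears one hydrogen. The two molecules join with the methyl-bearing C6 on the methylene end C1 and the hydrogen-bearing C9 on the oxygen O8. At the saddle point the reacting atoms C1, N5, O8, C9 and C6 form a ring of five atoms. The product `CC[N:5]1[CH2:1][C:6](C)=[CH:9][O:8]1` holds a new five-membered ring of one nitrogen, one oxygen and three carbons, closed by C1-C6 and O8-C9, and it carries no formal charges.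

Barriers from the separated molecules, in electronic energy, in the gas phase, on geometries optimised at B3LYP-D3(BJ)/def2-SVP. This step's barrier reads 17.8 kcal/mol at B3LYP/def2-SVP and 12.0 kcal/mol at B3LYP-D3(BJ)/def2-SVP, a move by -5.8 kcal/mol. Over 194 steps of the class, computed alike, that change has a median of -7.7 kcal/mol; its middle eight tenths run from -9.1 kcal/mol to -6.1 kcal/mol: this step lies over the upper end of that span. For a next step of this class computed alike: add the class's median to the barrier at B3LYP/def2-SVP and allow for 1.6 kcal/mol: in eight of ten or more of these steps the sum lay that near the barrier at B3LYP-D3(BJ)/def2-SVP. For this step the sum did not come within the allowance: 10.1 kcal/mol, 1.9 kcal/mol from its barrier at B3LYP-D3(BJ)/def2-SVP; with nothing added the two barriers lie 5.8 kcal/mol apart; this step is itself among the 194 steps counted.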